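`C[C:9]#[N+:1][C-:8](C1CCCC1)[C:5](C)=[O:4]`

On the drawing: C9 carries a methyl group, C5 carries another methyl group and is the carbonyl carbon of an acetyl group, and C8 carries a cyclopentyl group right beside that acetyl. The reaction: `C[C:9]#[N+:1][C-:8](C1CCCC1)[C:5](C)=[O:4]>>C[c:9]1[n:1][c:8](C2CCCC2)[c:5](C)[o:4]1`. As drawn, from left to right, this step is a ring closure of a C-acyl nitrile ylide to an oxazole. Reactant, for my notes: C9, N1, C8, C5 and O4 stand in an open chain, with C9-N1 drawn as a triple bond, a formal plus charge on N1 and a formal minus charge on C8. Product: those five atoms make a five-membered ring with no formal charges, and C9 sits between N1 and O4. One bond forms, C9-O4: the carbonyl oxygen closes onto the nitrile carbon. C9 has two neighbours in the reactant, N1 and its methyl carbon, and O4 becomes its third. O4 has C5 as its sole neighbour in the reactant and is bonded to two carbons in the product. C5-O4 drops to a single bond. C8-C5 rises to a double bond. C9-N1 drops to a double bond. Barriers are told in electronic energy, at B3LYP-D3(BJ)/def2-SVP; each barrier stands above the reactant at its lowest located minimum; nothing was optimised in a solvent model: the gas-phase geometries are kept, and the energy in such a model is computed on them as they are. From the gas phase to a conductor-like polarizable continuum model of toluene this step's barrier goes from 4.5 kcal/mol to 4.9 kcal/mol, and the shift is +0.4 kcal/mol. In the class as counted, 38 steps, the barrier shifts by a median of +0.6 kcal/mol, in eight of ten steps by +0.3 kcal/mol to +0.9 kcal/mol; this step belongs to those counted and lies within that span. Should a further step of the class come up, the barrier in the conductor-like model of toluene is estimated as the one in the gas phase plus 0.6 kcal/mol, in most cases within 0.3 kcal/mol, the span's greatest distance from the median; the margin takes up the spread of the shift: how near a continuum model comes to a real solvent is another matter. For the step at hand, 4.5 kcal/mol plus 0.6 kcal/mol gives 5.1 kcal/mol; computed in the conductor-like model of toluene, the barrier is 4.9 kcal/mol, a distance of 0.2 kcal/mol, inside the margin; with nothing added the gap would be 0.4 kcal/mol.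

How often such an estimate holds was counted on some computed cases of the class; for further cases it may hold less often.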